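Notes to self on `Br[c:8]1o[cH:1][cH:3][cH:6]1.O=C[CH:2]=[CH2:5]>>O=C[C@@H:2]1[C@H:1]2O[C@:8](Br)([CH:6]=[CH:3]2)[CH2:5]1`. Start with what sits where. In `Br[c:8]1o[cH:1][cH:3][cH:6]1` the five-membered ring holds one oxygen, and that oxygen is joined to C8 and to C1. C8 carries the bromine, while C1, C3 and C6 each carry a hydrogen. In `O=C[CH:2]=[CH2:5]` the aldehyde group hangs on C2, and C5 is the free methylene end. Two bonds form: C8-C5 forms and C1-C2 forms. Inside the old ring C8-C6 drops to a single bond, C3-C1 drops to a single bond, and C6-C3 rises to a double bond. On the other partner C5-C2 drops to a single bond. The product `O=C[C@@H:2]1[C@H:1]2O[C@:8](Br)([CH:6]=[CH:3]2)[CH2:5]1` is a bicycle with the oxygen bridging C1 and C8. The reacting atoms make a ring of six atoms at the transition state, which is endo, with the aldehyde partner s-cis.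

Before any number, the blind guess. The forecaster reasoned that the oxygen ring is a reluctant four-carbon partner that would give up part of its own stabilisation. It reasoned that the aldehyde polarises the alkene and that the drawn pairing of ends suits this polarisation (probably a mistake, as the usual polarity would pair the electrophilic C5 with C1, not C8), so the barrier should stay in the usual range for cycloadditions of this kind. For the reaction energy the forecaster argued that two new sigma bonds would be paid for with two pi bonds and the lost ring stabilisation. The product was therefore expected to lie only moderately below the separated molecules.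

Convention for what follows: the level is ωB97M-V/def2-TZVP//B3LYP-D3(BJ)/def2-SVP in the gas phase and the energies are given in electronic energy, unless something else is named; a barrier is counted from the separated molecules. For the climb to the saddle point the calculation finds a 17.6 kcal/mol barrier in electronic energy above the separated molecules at ωB97M-V/def2-TZVP//B3LYP-D3(BJ)/def2-SVP in the gas phase. On that number, the blind forecast of 21.0 kcal/mol for the barrier in electronic energy above the separated molecules at ωB97M-V/def2-TZVP//B3LYP-D3(BJ)/def2-SVP in the gas phase was 3.4 kcal/mol too high. The product side comes with a reaction energy in electronic energy between the separate, relaxed molecules of the two sides at ωB97M-V/def2-TZVP//B3LYP-D3(BJ)/def2-SVP in the gas phase that comes to -15.2 kcal/mol. The blind forecast of -12.0 kcal/mol for the reaction energy in electronic energy between the separate, relaxed molecules of the two sides at ωB97M-V/def2-TZVP//B3LYP-D3(BJ)/def2-SVP in the gas phase was 3.2 kcal/mol too high.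

Now the starting point of the count. The two partners form a complex ahead of the saddle point, and from there the same saddle point shows a 20.4 kcal/mol barrier in electronic energy above the complex of the two partners at ωB97M-V/def2-TZVP//B3LYP-D3(BJ)/def2-SVP in the gas phase. With the geometry's own method, counted from the complex of the two partners the barrier in electronic energy at B3LYP-D3(BJ)/def2-SVP in the gas phase is 4.6 kcal/mol higher than counted from the separated molecules. Keep basis-set superposition in mind: with a double-zeta basis, partners that sit close use each other's basis functions, so the complex and the saddle point both come out a few kcal/mol too low relative to the separated molecules.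

Next, other levels on the same geometries: keeping the structures of the saddle point and of the minima on both sides as B3LYP-D3(BJ)/def2-SVP gave them, the barrier in electronic energy above the separated molecules in the gas phase is 12.9 kcal/mol at B3LYP-D3(BJ)/def2-SVP, 12.3 kcal/mol at B3LYP-D3(BJ)/6-31G(d), 12.8 kcal/mol at PBE0-D3(BJ)/def2-TZVP, 19.7 kcal/mol at ωB97X-D/def2-TZVP and 17.6 kcal/mol at ωB97M-V/def2-TZVP. As shifts: set against B3LYP-D3(BJ)/def2-SVP, B3LYP-D3(BJ)/6-31G(d)//B3LYP-D3(BJ)/def2-SVP moves the barrier, counted from the separated molecules, by 0.7 kcal/mol, which counts as about the same, both in electronic energy in the gas phase. Likewise, set against B3LYP-D3(BJ)/def2-SVP, PBE0-D3(BJ)/def2-TZVP//B3LYP-D3(BJ)/def2-SVP moves the barrier, counted from the separated molecules, by 0.1 kcal/mol, which counts as about the same, both in electronic energy in the gas phase. For the range-separated functional, set against B3LYP-D3(BJ)/def2-SVP, ωB97X-D/def2-TZVP//B3LYP-D3(BJ)/def2-SVP raises the barrier, counted from the separated molecules, by 6.8 kcal/mol, both in electronic energy in the gas phase.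

Solvent models go at the end of the notes. For acetonitrile, going from the gas phase to the SMD (solvation model based on density) continuum model of acetonitrile at B3LYP-D3(BJ)/def2-SVP, in electronic energy, moves the barrier, counted from the separated molecules, by 0.5 kcal/mol, which counts as about the same. For toluene, going from the gas phase to the SMD (solvation model based on density) continuum model of toluene at B3LYP-D3(BJ)/def2-SVP, in electronic energy, moves the barrier, counted from the separated molecules, by 0.1 kcal/mol, which counts as about the same.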